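The bonds at stake come first: in `CC(C)(C)[C@@:7]1(C)[C:8](C)=[CH:2][C:9]1=O>>CC(C)(C)/[C:7](C)=[C:8](\C)[CH:2]=[C:9]=O`, C9-C7 breaks and no bond forms. The ring as drawn has four atoms, C7, C8, C2 and C9. C7 bears a methyl group and a tert-butyl group, C8 bears a methyl group, C2 bears a hydrogen, and C9 is the carbonyl carbon. With C9-C7 gone, the ring is open. The drawn double bonds move as well: C2-C8 drops to a single bond, C8-C7 rises to a double bond, and C9-C2 rises to a double bond. C9 ends up doubly bonded to both C2 and its oxygen.

The step drawn here, read from left to right, is an electrocyclic ring opening of a cyclobutenone to a vinylketene.

Two questions stay open at this point. How high is the saddle point that separates the two minima? And how firmly does that height stay put once the method of calculation and the surroundings of the molecule are changed? One saddle point can be quoted as several correct numbers, and the word barrier needs a convention. For this discussion, unless the sentence names something else, read every energy as electronic energy at ωB97M-V/def2-TZVP on geometries from B3LYP-D3(BJ)/def2-SVP in the gas phase and every barrier as measured from the reactant at its lowest located minimum.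

In the calculation, the opening has to pass a barrier of 34.8 kcal/mol above the reactant at its lowest located minimum, in electronic energy at ωB97M-V/def2-TZVP//B3LYP-D3(BJ)/def2-SVP in the gas phase. The structures stay fixed in what comes next, and only the method behind their energies changes. Level after level on the same structures (the saddle point and the minima on both sides, from B3LYP-D3(BJ)/def2-SVP), the barrier in electronic energy above the reactant at its lowest located minimum in the gas phase reads 31.6 kcal/mol at B3LYP-D3(BJ)/def2-SVP, 34.6 kcal/mol at PBE0-D3(BJ)/def2-SVP, 32.6 kcal/mol at PBE0-D3(BJ)/def2-TZVP, 35.3 kcal/mol at ωB97X-D/def2-TZVP and 34.8 kcal/mol at ωB97M-V/def2-TZVP.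

Each of these values can be read against the level that produced the geometries. In electronic energy in the gas phase, the change from B3LYP-D3(BJ)/def2-SVP to PBE0-D3(BJ)/def2-SVP//B3LYP-D3(BJ)/def2-SVP raises the barrier, counted from the reactant at its lowest located minimum, by 3.0 kcal/mol. In the same way, in electronic energy in the gas phase, the change from B3LYP-D3(BJ)/def2-SVP to ωB97X-D/def2-TZVP//B3LYP-D3(BJ)/def2-SVP raises the barrier, counted from the reactant at its lowest located minimum, by 3.7 kcal/mol.

The medium comes last. What does a continuum around the molecule do to the height of the saddle point? At B3LYP-D3(BJ)/def2-SVP, in electronic energy, a conductor-like polarizable continuum model of acetonitrile in place of the gas phase raises the barrier, counted from the reactant at its lowest located minimum, by 1.9 kcal/mol. With a second continuum treatment of that solvent, at B3LYP-D3(BJ)/def2-SVP, in electronic energy, the SMD (solvation model based on density) continuum model of acetonitrile in place of the gas phase raises the barrier, counted from the reactant at its lowest located minimum, by 1.9 kcal/mol. For another solvent, at B3LYP-D3(BJ)/def2-SVP, in electronic energy, the SMD (solvation model based on density) continuum model of toluene in place of the gas phase moves the barrier, counted from the reactant at its lowest located minimum, by 0.9 kcal/mol: the two values count as about the same.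

Where does the step lead? The path ends at the vinylketene `C/[C:8]([CH:2]=[C:9]=O)=[C:7](/C)C(C)(C)C`, with C9-C7 broken. The opening shows a 9.2 kcal/mol reaction energy between the minima at the two ends of the path, in electronic energy at B3LYP-D3(BJ)/def2-SVP in the gas phase. The same opening shows a 10.9 kcal/mol reaction energy between the minima at the two ends of the path, in electronic energy at ωB97M-V/def2-TZVP//B3LYP-D3(BJ)/def2-SVP in the gas phase.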